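Note to self on what "the barrier" means for this cycloaddition. Start from the drawings. The diene partner is `C[C:5]1=[CH:1][CH:9]=[CH:2]C1`, a five-membered ring in which C5 carries a methyl group, while C1, C9 and C2 each carry one hydrogen. The other partner is `FC(F)(F)[CH:8]=[O:3]`, an aldehyde whose C8 bears a trifluoromethyl group and is doubly bonded to O3. The product is the bicycle `C[C@@:5]12C[C@@H:2]([CH:9]=[CH:1]1)[C@H:8](C(F)(F)F)[O:3]2`. Getting there means that C2-C8 forms and C5-O3 forms. Within the diene, C9-C1 rises to a double bond. C2-C9 drops to a single bond, C1-C5 drops to a single bond, and C8-O3 drops to a single bond. At the saddle point the reacting atoms form a ring of six, and the arrangement is exo.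

What would one say before any number? The forecaster reasoned that the trifluoromethyl group pulls electron density from C8 and brings the frontier orbitals of the two partners closer. It thought that positive character would develop at C5 and that the methyl group there would stabilise it. The forecaster argued that a cyclic diene pays nothing to reach its reactive shape, so the climb was expected to stay moderate. For the reaction energy, the forecaster reasoned that two pi bonds are traded for two sigma bonds. It expected some cost from the bicyclic skeleton, yet the step should still release energy.

Convention for these notes: what follows is electronic energy at ωB97M-V/def2-TZVP on geometries from B3LYP-D3(BJ)/def2-SVP in the gas phase wherever nothing else is named, with each barrier counted from the separated molecules. For the climb to the saddle point the calculation gives an 8.6 kcal/mol barrier in electronic energy above the separated molecules at ωB97M-V/def2-TZVP//B3LYP-D3(BJ)/def2-SVP in the gas phase. On the height, the blind forecast of 16.0 kcal/mol for the barrier in electronic energy above the separated molecules at ωB97M-V/def2-TZVP//B3LYP-D3(BJ)/def2-SVP in the gas phase was 7.4 kcal/mol too high. Across the whole step comes a reaction energy of -23.3 kcal/mol in electronic energy between the separate, relaxed molecules of the two sides at ωB97M-V/def2-TZVP//B3LYP-D3(BJ)/def2-SVP in the gas phase. The blind forecast of -19.0 kcal/mol for the reaction energy in electronic energy between the separate, relaxed molecules of the two sides at ωB97M-V/def2-TZVP//B3LYP-D3(BJ)/def2-SVP in the gas phase was 4.3 kcal/mol too high.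

Now the starting point of the count. The two partners form a complex on the way in, and from that zero the same saddle point has a 14.6 kcal/mol barrier in electronic energy above the complex of the two partners at ωB97M-V/def2-TZVP//B3LYP-D3(BJ)/def2-SVP in the gas phase. At the geometry's own level, counted from the complex of the two partners the barrier in electronic energy at B3LYP-D3(BJ)/def2-SVP in the gas phase is 8.7 kcal/mol higher than counted from the separated molecules. The depth of the complex is no sharp number here: in a double-zeta basis close partners borrow each other's basis functions, and that lowers both the complex and the transition state by a few kcal/mol against the separated molecules.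

Next, the level of theory on fixed geometries: the barrier in electronic energy above the separated molecules in the gas phase, always with the saddle point and the minima on both sides as optimised at B3LYP-D3(BJ)/def2-SVP, comes to 4.1 kcal/mol at B3LYP-D3(BJ)/def2-SVP, 9.4 kcal/mol at M06-2X/def2-TZVP, 8.7 kcal/mol at ωB97X-D/6-311+G(d,p) and 8.6 kcal/mol at ωB97M-V/def2-TZVP. Written as shifts, in electronic energy in the gas phase, the change from B3LYP-D3(BJ)/def2-SVP to M06-2X/def2-TZVP//B3LYP-D3(BJ)/def2-SVP raises the barrier, counted from the separated molecules, by 5.3 kcal/mol. Likewise, in electronic energy in the gas phase, the change from B3LYP-D3(BJ)/def2-SVP to ωB97X-D/6-311+G(d,p)//B3LYP-D3(BJ)/def2-SVP raises the barrier, counted from the separated molecules, by 4.6 kcal/mol.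

Finally the medium, acetonitrile to begin with: going from the gas phase to a conductor-like polarizable continuum model of acetonitrile at B3LYP-D3(BJ)/def2-SVP, in electronic energy, moves the barrier, counted from the separated molecules, by 0.8 kcal/mol, which counts as about the same. With the other acetonitrile model, going from the gas phase to the SMD (solvation model based on density) continuum model of acetonitrile at B3LYP-D3(BJ)/def2-SVP, in electronic energy, moves the barrier, counted from the separated molecules, by 0.1 kcal/mol, which counts as about the same. For toluene, going from the gas phase to a conductor-like polarizable continuum model of toluene at B3LYP-D3(BJ)/def2-SVP, in electronic energy, moves the barrier, counted from the separated molecules, by 0.4 kcal/mol, which counts as about the same. And to close the set, going from the gas phase to the SMD (solvation model based on density) continuum model of toluene at B3LYP-D3(BJ)/def2-SVP, in electronic energy, moves the barrier, counted from the separated molecules, by 0.5 kcal/mol, which counts as about the same.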